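`C[C:4](=[O:7])/[CH:6]=[C:2](/c1ccoc1)[CH3:1]`

Notes to self, straight from the drawing. A furan ring sits on C2, a methyl group sits on C4, and C1 is the methyl carbon carrying H1, with C6 as the lone vinylic carbon between C2 and C4. The step as drawn is `C[C:4](=[O:7])/[CH:6]=[C:2](/c1ccoc1)[CH3:1]>>C/[C:4]([OH:7])=[CH:6]/[C:2](c1ccoc1)=[CH2:1]`. As drawn, from left to right, this step is a [1,5] sigmatropic shift of hydrogen from a methyl group, cis to the carbonyl group, to the oxygen of an enone or enal, giving a dienol. On the left stands the enone `C[C:4](=[O:7])/[CH:6]=[C:2](\[CH3:1])c1ccoc1`, an open chain in which O7 is the carbonyl oxygen on C4 and carries no hydrogen, and C2-C6 is the carbon-carbon double bond. On the right stands the dienol `[CH2:1]=[C:2](/[CH:6]=[C:4](/C)[OH:7])c1ccoc1`, where O7 is now a hydroxyl oxygen holding the former H1, and C1 is a methylene end with two hydrogens where the left side has three. The two are isomers, and neither carries a formal charge. The one new bond to hydrogen is H1-O7, and the one that is gone is H1-C1. C1-C2 rises to a double bond, and C6-C4 rises to a double bond as well. C2-C6 drops to a single bond, and C4-O7 drops to a single bond. The new C6-C4 double bond is drawn with O7 cis to C2. On the right, the furan ring sits on an inner carbon of the diene, and the hydroxyl group sits on its far end at C4. A single level serves throughout, B3LYP-D3(BJ)/def2-SVP in the gas phase, for geometries and harmonic frequencies too; both reaction energies are taken between the reactant and the product, each at its lowest located minimum, the reactant side's energy being taken off the product side's; the class is one in which one molecule becomes another. For this step the calculation gives a reaction energy of 11.9 kcal/mol in electronic energy and of 12.4 kcal/mol with zero-point energy: its correction is +0.5 kcal/mol. The correction is a change in zero-point energy, the energy that every vibration keeps even at absolute zero: as many molecules leave as entered, and what changes is how stiff the vibrations are. Leaving the class aside and counting all 14,077 computed steps in which one molecule becomes another, none larger than 26 non-hydrogen atoms, 0.0 kcal/mol is the median correction, and from -0.9 kcal/mol to +1.8 kcal/mol lie four in five; for any such step of a class not counted here the electronic reaction energy stands as the estimate; margin 1.8 kcal/mol. Narrowed to this class (153 counted steps) the median correction is +0.8 kcal/mol and four in five fall between +0.5 kcal/mol and +1.0 kcal/mol; the step told here stands at the lower end of that range. On a further step of the class the estimate of the reaction energy with zero-point energy is its electronic reaction energy plus 0.8 kcal/mol, give or take 0.3 kcal/mol (how far that range reaches from its median); both margins are on the correction between the two kinds of energy, neither on the level's own error. This step by the coarser rule: 11.9 kcal/mol unchanged, against 12.4 kcal/mol from the calculation, a gap of 0.5 kcal/mol, inside that rule's margin of 1.8 kcal/mol. The class's rule yields 11.9 kcal/mol plus 0.8 kcal/mol, that is 12.7 kcal/mol, and leaves 0.3 kcal/mol to the computed 12.4 kcal/mol: inside the class's margin of 0.3 kcal/mol; of the two the class's rule lands nearer.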